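The alcohol `[OH:1][CH2:7]c1ncco1` bears its hydroxyl group, O1 with H1, on C7, a methylene carbon attached to the ring carbon that lies between the oxygen and the nitrogen of a five-membered ring. H7 is one of the two hydrogens on C7. The aldehyde `[O:5]=[CH:8]C1CC1` has its carbonyl carbon C8 attached directly to a three-membered carbon ring, and its carbonyl oxygen O5 bears no hydrogen. The step as drawn is `c1coc([CH2:7][OH:1])n1.C1CC1[CH:8]=[O:5]>>c1coc([CH:7]=[O:1])n1.C1CC1[CH2:8][OH:5]`. As drawn, from left to right, this step is an uncatalysed transfer of two hydrogens from an alcohol to a carbonyl group. H7 passes from C7 to C8, and H1 passes from O1 to O5. The H7-C7 and O1-H1 bonds break, and the H7-C8 and H1-O5 bonds form. C7-O1 rises to a double bond, and C8-O5 drops to a single bond. The products are the aldehyde `[O:1]=[CH:7]c1ncco1`, in which C7 is a carbonyl carbon bearing one hydrogen, and the alcohol `[OH:5][CH2:8]C1CC1`, in which C8 is a methylene carbon bearing a hydroxyl group. The structures are the gas-phase ones throughout, and a solvent model is laid on them in single-point calculations; every barrier here is an electronic energy at B3LYP-D3(BJ)/def2-SVP; each barrier stands above the separated molecules. This step has a barrier of 23.2 kcal/mol in the gas phase and one of 23.3 kcal/mol in a conductor-like polarizable continuum model of toluene, and the shift is +0.1 kcal/mol. Taking the 249 counted steps of the class together, the median of the shifts is +1.4 kcal/mol, and +1.0 kcal/mol to +1.7 kcal/mol is the span of eight in ten; this step belongs to those counted and lies below that span. Where a further step of this class comes in, its barrier in the gas phase plus 1.4 kcal/mol stands for the one in the conductor-like model of toluene, the margin being 0.4 kcal/mol (so far does the span reach from its median); the margin takes up the spread of the shift: how near a continuum model comes to a real solvent is another matter. Carried out on this step, the rule gives 23.2 kcal/mol plus 1.4 kcal/mol, that is 24.6 kcal/mol, and the calculation in the conductor-like model of toluene has 23.3 kcal/mol; the two lie 1.3 kcal/mol apart, outside the margin; had nothing been added, only 0.1 kcal/mol would lie between the two: this step is served better without the rule. On the same geometries the more reliable ωB97M-V/def2-TZVP gives this step a gas-phase barrier of 32.5 kcal/mol.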